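`c1cc([C@@H:1]([O:2][CH:7]=[CH2:8])[CH:6]=[CH2:5])ccn1>>c1cc(/[CH:1]=[CH:6]\[CH2:5][CH2:8][CH:7]=[O:2])ccn1`

`C1CC([C@@H:1]([O:2][CH:7]=[CH2:8])[CH:6]=[CH2:5])C1>>C1CC(/[CH:1]=[CH:6]\[CH2:5][CH2:8][CH:7]=[O:2])C1`

The pair shown is made of two reactions of a single class: from left to right as drawn, a Claisen-type [3,3]-sigmatropic rearrangement of an allyl vinyl or allyl aryl ether, sulfide or amine each time.

Note to self: the labelled atoms and what happens to their bonds are the same in both reactions. Left-hand side: one ether molecule, with O2 joined to C1 and to C7. C7 and C8 are the two carbons of a vinyl group, and C1 also carries C6, which is double-bonded to the terminal C5. The six labelled atoms therefore run as an open chain: C8, C7, O2, C1, C6, C5. Right-hand side: again one molecule, an open-chain aldehyde that carries an alkene at its other end. The C8-C5 bond forms and the O2-C1 bond breaks. C7-O2 rises to a double bond, and so does C1-C6. C8-C7 drops to a single bond, and so does C6-C5. The one group changed from member to member stands on C1: a pyridine ring in the 4-pyridyl member, joined through the ring carbon opposite the nitrogen, and a four-membered carbon ring in the cyclobutyl member. On the left-hand side it sits directly on C1, an atom whose bonds change, the carbon that holds O2. On the right-hand side it is still directly on C1, now an alkene carbon.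

One definition serves both members: right-hand side less left-hand side, taken between the reactant and the product, each at its lowest located minimum; the same structures, those optimised at B3LYP-D3(BJ)/def2-SVP, are used at both levels; what is compared throughout is the electronic reaction energy in the gas phase; a difference of 1.0 kcal/mol or less is too close to call; above that, the lower reaction energy is the more negative or less positive one.

The 4-pyridyl member has a reaction energy of -18.9 kcal/mol at B3LYP-D3(BJ)/def2-SVP, the cyclobutyl member one of -16.4 kcal/mol: a difference of 2.5 kcal/mol, and the 4-pyridyl member lies lower.

At ωB97M-V/def2-TZVP the 4-pyridyl member shows a reaction energy of -18.0 kcal/mol, the cyclobutyl member one of -15.8 kcal/mol: the 4-pyridyl member is lower in reaction energy by 2.2 kcal/mol.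

On paper, the cyclobutyl member's reaction forwards and the 4-pyridyl member's backwards add up to an exchange, whose energy is the cyclobutyl member's reaction energy less the 4-pyridyl member's.

On going from B3LYP-D3(BJ)/def2-SVP to ωB97M-V/def2-TZVP the reaction energy of the 4-pyridyl member shifts by +0.9 kcal/mol, the one of the cyclobutyl member by +0.6 kcal/mol; with its sign, the difference is +2.5 kcal/mol before and +2.2 kcal/mol after the change, 0.3 kcal/mol apart.

The count for this class covers 1,459 pairs built from 1,490 reactions: by size, reaction energies shift by 1.1 kcal/mol in the median and differences change by 0.7 kcal/mol; eight in ten differences change by no more than 1.5 kcal/mol; a lower member is named at B3LYP-D3(BJ)/def2-SVP in 1,071 pairs; at ωB97M-V/def2-TZVP that member stays lower in 929, gives way in 1, and the call is too close in 141; that count includes this pair.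

For a pair of the class that was not counted, no correction is applied: the difference at B3LYP-D3(BJ)/def2-SVP is taken over at ωB97M-V/def2-TZVP, and eight times out of ten that misses by 1.5 kcal/mol or less; of the 1,071 ranked pairs the ranking survives in 929; the 0.7 kcal/mol of a difference compares with 1.1 kcal/mol for a reaction energy on its own: larger, though not double; whether either level is right in itself, these counts do not say.

In this pair the difference changes by 0.3 kcal/mol, within the rule's 1.5 kcal/mol; at B3LYP-D3(BJ)/def2-SVP as at ωB97M-V/def2-TZVP, the lower reaction energy belongs to the 4-pyridyl member.

How often such an estimate holds was counted on some computed cases of the class; for further cases it may hold less often.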